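The question: for the step `C/[CH:8]=[CH:6]/[CH:4]=[CH:7]/C.COC(=O)[C:5]#[C:1]C>>COC(=O)[C:5]1=[C:1](C)[C@H:8](C)[CH:6]=[CH:4][C@@H:7]1C`, how high is the barrier, where does it stand among steps of its class, and what allowance does a next step of the class need?

In `C/[CH:8]=[CH:6]/[CH:4]=[CH:7]/C` the terminal diene carbons C8 and C7 each bear a methyl group, both double bonds are drawn trans, and the inner carbons C6 and C4 bear hydrogen alone. In `C[C:1]#[C:5]C(=O)OC` the triple bond C1-C5 has a methyl group on C1 and the methyl ester group on C5.

As drawn, from left to right, this step is a Diels-Alder reaction with an alkyne as the dienophile. Turning an acyl group about its bond to the alkyne carbon can give more than one saddle point, and only one of them is given here, so its barrier is not shown to be the lowest; in a check of twelve reactions of ester and ketone alkynes (b3lyp-d3bj with def2-svp, three starts each, one group turned) two or three were found, the next about as high as the lowest on ten.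

Two bonds form, C8-C1 and C7-C5, and at the saddle point the reacting atoms make a ring of six atoms. C8-C6 and C4-C7 drop to single bonds, C6-C4 rises to a double bond, and C1-C5 drops to a double bond. The product `COC(=O)[C:5]1=[C:1](C)[C@H:8](C)[CH:6]=[CH:4][C@@H:7]1C` has a new six-membered carbon ring with two double bonds, C1-C5 and C6-C4. C8 and C7 are now stereocentres, each bearing a methyl group and a hydrogen.

Gas phase, electronic energies, barriers from the separated molecules; the geometries come from B3LYP-D3(BJ)/def2-SVP. The barrier of this step: 16.4 kcal/mol at B3LYP-D3(BJ)/def2-SVP; 19.6 kcal/mol at B3LYP-D3(BJ)/def2-TZVP; the move, +3.2 kcal/mol. Over 377 steps of the class, computed alike, that change has a median of +2.9 kcal/mol; its middle eight tenths run from +2.1 kcal/mol to +4.0 kcal/mol: this step lies inside that span. On a next step computed alike the B3LYP-D3(BJ)/def2-SVP barrier and the class's median together estimate the barrier that B3LYP-D3(BJ)/def2-TZVP would give, allowance 1.1 kcal/mol: no fewer than eight of ten counted steps lay within the allowance. With nothing added this step's barriers at B3LYP-D3(BJ)/def2-SVP and at B3LYP-D3(BJ)/def2-TZVP lie 3.2 kcal/mol apart; the sum with the median is 19.3 kcal/mol, 0.3 kcal/mol the distance left: within the allowance. None of the 377 steps counted is this step.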